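`C[C:7]#[C:9]C.COc1ccc([S:6][OH:4])cc1`

Look at C7-H4, C9-S6 and O4-H4 in this reaction, `C[C:7]#[C:9]C.COc1ccc([S:6][OH:4])cc1>>COc1ccc([S@@:6](/[C:9](C)=[CH:7]/C)=[O:4])cc1`: which of them have to be made, and which broken? The step drawn here, read from left to right, is a syn addition of a sulfenic acid to an alkyne over five centres, giving the vinyl sulfoxide. You can read the answer straight off the two sides: C7-H4 and C9-S6 are the two new bonds, and O4-H4 is lost. What are the molecules on the left? One is the alkyne `C[C:7]#[C:9]C`, in which C7 and C9 each carry one methyl group and are joined by a triple bond. The other is the sulfenic acid `COc1ccc([S:6][OH:4])cc1`: S6 sits on a benzene ring with a methoxy group opposite it, and S6 carries O4, which carries H4. And on the right? You find a single molecule, the vinyl sulfoxide `C/[CH:7]=[C:9](\C)[S@@:6](=[O:4])c1ccc(OC)cc1`. H4 passes from O4 to C7. C7-C9 is a double bond here. C9 holds its methyl group and S6; C7 holds its methyl group and the former H4. Where do you find S6 and H4? On the same side of that double bond, as drawn, which puts the two methyl groups cis to each other. Now look at S6 itself: it has three partners, the ring carbon, C9 and O4, with a double bond drawn to O4, and its configuration is specified in the drawing.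

One set of geometries, optimised at B3LYP-D3(BJ)/def2-SVP, serves both levels; each reaction energy is taken between the separate, relaxed molecules of the two sides; the comparison is of electronic energies in the gas phase. This step's reaction energy is -23.7 kcal/mol at M06-2X/def2-TZVP and -27.6 kcal/mol at ωB97M-V/def2-TZVP, a shift of -3.9 kcal/mol. Over 289 counted steps of this class, the shift has its median at -2.9 kcal/mol; -3.4 kcal/mol to -2.6 kcal/mol holds eight of ten; this step, one of those counted, lies under that span. On a further step of the class, take 2.9 kcal/mol off its reaction energy at M06-2X/def2-TZVP to estimate the one at ωB97M-V/def2-TZVP, usually to within 0.5 kcal/mol, as far as that span reaches from the median; it is the shift's spread that the margin measures: how near either level comes to the true value is another matter. Applied to this step, the rule turns -23.7 kcal/mol into -26.6 kcal/mol (less 2.9 kcal/mol); at ωB97M-V/def2-TZVP the calculation gives -27.6 kcal/mol, 1.0 kcal/mol away, outside the margin.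

How often such an estimate holds was counted on some computed cases of the class; for further cases it may hold less often.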